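Start with what hangs on the reacting atoms, the way you would with a pencil and the drawn structures. Here is the reaction for the ethyl member: `CC[C:7]#[N+:3][O-:8].C[C:4]#[C:6]CO>>CC[c:7]1[n:3][o:8][c:6](CO)[c:4]1C`. The alkyne partner, `C[C:4]#[C:6]CO`, stays the same in all four reactions. One end of its triple bond, C4, carries a methyl group, and the other end, C6, carries a hydroxymethyl group. The other partner is a nitrile oxide: as drawn, C7 is triply bonded to N3, N3 carries the positive charge, and O8 on N3 carries the negative charge. Two bonds form, C7-C4 and O8-C6, and the reacting atoms form a ring of five atoms at the transition state. The product is an isoxazole, `CC[c:7]1[n:3][o:8][c:6](CO)[c:4]1C`. In that ring C4 stands between C7 and C6, so the methyl group ends up with the group on C7 on one side and the hydroxymethyl group on the other.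

Only the group on C7 varies, and it sits directly on a reacting carbon. The four nitrile oxides are `CC[C:7]#[N+:3][O-:8]` with its ethyl group, `N#Cc1cccc([C:7]#[N+:3][O-:8])c1` with its 3-cyanophenyl group, `CC(C)[C:7]#[N+:3][O-:8]` with its isopropyl group and `[O-:8][N+:3]#[C:7]c1cccc(F)c1` with its 3-fluorophenyl group. They fall into two pairs. In the ethyl and isopropyl members, C7 is bonded to an open-chain carbon: a methylene carbon with one methyl on it in the ethyl group, and a carbon with two methyls on it in the isopropyl group. In the 3-cyanophenyl and 3-fluorophenyl members, C7 is bonded to a benzene ring. The cyano group or the fluorine stands at the meta position of that ring, two ring bonds away from the carbon that holds C7. Neither of the two new bonds involves an atom of the varied group.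

What would a chemist guess from those drawings? The forecaster reasoned that neither group on the alkyne would push or pull strongly. It reasoned that the dipole's own electronic character should then decide most of the ordering. The forecaster thought that an aryl group with a withdrawing substituent would pull electron density out of the dipole and make it a better acceptor. It expected the 3-cyanophenyl dipole to reach its transition state most easily. The forecaster judged that the milder fluorine would put the 3-fluorophenyl member a little above that one. The forecaster thought that the alkyl dipoles would lack conjugation and be a poorer match for this alkyne, and it expected both to lie above the two aryl members. The forecaster reasoned that the unbranched ethyl group would hardly get in the way at the forming bond. It expected the two methyls of the isopropyl group to get in the way of the methyl on C4, and it reasoned that this branching would push the isopropyl member to the top.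

Now the climb to the transition state. What follows is electronic energy at ωB97M-V/def2-TZVP on geometries from B3LYP-D3(BJ)/def2-SVP in the gas phase, with each barrier counted from the separated molecules, wherever nothing else is named. The blind forecast that the barriers would rise in the order the 3-cyanophenyl member, the 3-fluorophenyl member, the ethyl member and the isopropyl member stays open: the calculation does not settle it: in rising order of the barrier in electronic energy above the separated molecules at ωB97M-V/def2-TZVP//B3LYP-D3(BJ)/def2-SVP in the gas phase: the 3-cyanophenyl member, 13.7 kcal/mol, and the 3-fluorophenyl member, 13.7 kcal/mol, and the isopropyl member, 13.7 kcal/mol, and the ethyl member, 14.0 kcal/mol, about the same. The calculation puts the whole spread at a range of 0.3 kcal/mol between the lowest and the highest value of the barrier in electronic energy above the separated molecules at ωB97M-V/def2-TZVP//B3LYP-D3(BJ)/def2-SVP in the gas phase in the series. A second set of barriers is on hand, and it spans a range of 0.8 kcal/mol between the lowest and the highest value of the barrier in electronic energy above the separated molecules at B3LYP-D3(BJ)/def2-SVP in the gas phase in the series.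

What else changes from one member to the next? Take one quantity at a time, and begin with the overall energy of turning the two partners into the product. In rising order of the reaction energy in electronic energy between the separate, relaxed molecules of the two sides at ωB97M-V/def2-TZVP//B3LYP-D3(BJ)/def2-SVP in the gas phase: the 3-cyanophenyl member, -84.1 kcal/mol; the 3-fluorophenyl member, -82.9 kcal/mol, and the ethyl member, -82.4 kcal/mol, and the isopropyl member, -82.3 kcal/mol, about the same.

Then the transition state itself. How far have the two new bonds got there? By bond order is meant the Wiberg bond order in the IAO basis, by charge the IAO charge, at B3LYP-D3(BJ)/def2-SVP. The transition state is early in all four members. Put in numbers, the two forming bonds have made 20% of their change in bond order on average at the transition state of the ethyl member. On the aryl side, the two forming bonds have made 20% of their change in bond order on average at the transition state of the 3-cyanophenyl member. For the remaining two, the two forming bonds have made 20% of their change in bond order on average at the transition state of the isopropyl member, and the two forming bonds have made 20% of their change in bond order on average at the transition state of the 3-fluorophenyl member.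

Next comes the distance across the new carbon-carbon bond. The optimised structures have C7-C4 measuring 2.20 Å at the transition state of the ethyl member and C7-C4 measuring 2.21 Å at the transition state of the 3-cyanophenyl member. Alongside them stand C7-C4 measuring 2.21 Å at the transition state of the isopropyl member and C7-C4 measuring 2.20 Å at the transition state of the 3-fluorophenyl member.

How evenly do the two new bonds change? The computed structures give a synchronicity of 0.81 at the transition state of the ethyl member and a synchronicity of 0.84 at the transition state of the 3-cyanophenyl member. The other two dipoles come in with a synchronicity of 0.82 at the transition state of the isopropyl member and a synchronicity of 0.84 at the transition state of the 3-fluorophenyl member.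

One more quantity is worth a look: the charge on the oxygen of the dipole. Two of the structures show O8 with a charge of -0.36 e at the transition state of the ethyl member and O8 with a charge of -0.34 e at the transition state of the 3-cyanophenyl member. The other two show O8 with a charge of -0.36 e at the transition state of the isopropyl member and O8 with a charge of -0.34 e at the transition state of the 3-fluorophenyl member.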